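`FC(F)(F)[C:3]#[CH:7].C[BH:1]C`

The trifluoromethyl group sits on C3 and one hydrogen sits on C7, the two carbons of the triple bond in the alkyne of `FC(F)(F)[C:3]#[CH:7].C[BH:1]C>>C[B:1](C)/[CH:7]=[CH:3]/C(F)(F)F`. The partner is dimethylborane, `C[BH:1]C`, where B1 carries two methyl groups and H1. As drawn, from left to right, this step is a hydroboration of an alkyne by a free monomeric borane, boron and hydrogen adding to one side over four centres. The alkyne `[CH:7]#[C:3]C(F)(F)F` has three carbons in a row, with C7 at one end and the trifluoromethyl carbon at the other. The product `C[B:1](C)/[CH:7]=[CH:3]/C(F)(F)F` is a single molecule, an alkenyl borane. C7-B1 forms, which places boron at the end of the carbon chain. C3-H1 forms, which gives C3 a hydrogen beside its trifluoromethyl group. B1-H1 breaks. C7-C3, a triple bond in the alkyne, is a double bond in the product. As drawn, B1 and the trifluoromethyl group stand on opposite sides of that double bond. Boron in the product has three carbon neighbours: two methyl carbons and C7. The geometries come from B3LYP-D3(BJ)/def2-SVP and stay the same at both levels; reaction energies are differences between the separate, relaxed molecules of the two sides; the comparison is of electronic energies in the gas phase. At M06-2X/def2-TZVP this step's reaction energy is -57.3 kcal/mol; at ωB97M-V/def2-TZVP it is -58.5 kcal/mol, a shift of -1.2 kcal/mol. In this class, with 104 steps counted, the shift has its median at -1.9 kcal/mol; -2.3 kcal/mol to -1.4 kcal/mol holds eight of ten; this step is among those counted and lies over that span. For a further step of this class, take 1.9 kcal/mol off its reaction energy at M06-2X/def2-TZVP to estimate the one at ωB97M-V/def2-TZVP; 0.5 kcal/mol is the margin, as far as that span reaches from the median; the margin is on the shift between the two levels alone, not on how accurate either level is. Applied to this step, the rule turns -57.3 kcal/mol into -59.2 kcal/mol (less 1.9 kcal/mol); at ωB97M-V/def2-TZVP the calculation gives -58.5 kcal/mol, a gap of 0.7 kcal/mol, outside the margin.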